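`C/[C:5](=[N:8]/O)[C:3](=O)[CH:1](C)[CH3:2]`

I begin with the bonds. N8-H2 forms. C2-H2 breaks. C1-C3 breaks. That is the whole list of bonds made and lost as drawn.

The reactant is `C/[C:5](=[N:8]/O)[C:3](=O)[CH:1](C)[CH3:2]`. C3 is the carbonyl carbon. On one side it holds C1, which carries a methyl group and the methyl carbon C2. On the other side it holds C5, which is doubly bonded to N8, and N8 bears a hydroxyl group. H2 sits on C2.

I trace the atoms that take part: H2, C2, C1, C3, C5, N8, and back to H2. At the saddle point the reacting atoms form a ring of six atoms.

Now the bookkeeping. C1-C2 rises to a double bond, and that fragment leaves as `[CH2:2]=[CH:1]C`. C3-C5 rises to a double bond. C5-N8 drops to a single bond. What remains is `CC(=C=O)NO`, with H2 now on nitrogen. One molecule goes in, two come out.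

The structures tell me what changes. They tell me nothing about the cost. How high is the saddle point above the reactant? How does that number move when the level changes while the geometries stay put? I need a convention for the energies: unless something else is named, an energy here is an electronic energy at B3LYP-D3(BJ)/def2-SVP in the gas phase, and a barrier is counted from the minimum at the reactant end of the path.

I start at the geometry's own level, where the calculation gives a barrier of 65.1 kcal/mol in electronic energy above the minimum at the reactant end of the path at B3LYP-D3(BJ)/def2-SVP in the gas phase. For the two ends of the path it gives a reaction energy of 45.2 kcal/mol in electronic energy between the minima at the two ends of the path at B3LYP-D3(BJ)/def2-SVP in the gas phase.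

I take away the dispersion term and keep the functional and the basis set. The calculation then gives a barrier of 66.3 kcal/mol in electronic energy above the minimum at the reactant end of the path at B3LYP/def2-SVP//B3LYP-D3(BJ)/def2-SVP in the gas phase. Stated as a shift, at B3LYP-D3(BJ)/def2-SVP, in electronic energy, the D3(BJ) dispersion term lowers the barrier, counted from the minimum at the reactant end of the path, by 1.2 kcal/mol.

Next functional, next basis set. The calculation gives a barrier of 69.6 kcal/mol in electronic energy above the minimum at the reactant end of the path at M06-2X/def2-TZVP//B3LYP-D3(BJ)/def2-SVP in the gas phase. Against the geometry's own level, going from B3LYP-D3(BJ)/def2-SVP to M06-2X/def2-TZVP//B3LYP-D3(BJ)/def2-SVP, in electronic energy in the gas phase, raises the barrier, counted from the minimum at the reactant end of the path, by 4.5 kcal/mol. For the products it gives a reaction energy of 43.2 kcal/mol in electronic energy between the minima at the two ends of the path at M06-2X/def2-TZVP//B3LYP-D3(BJ)/def2-SVP in the gas phase.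

One functional is left, in the same basis set as the previous one. The calculation gives a barrier of 71.9 kcal/mol in electronic energy above the minimum at the reactant end of the path at ωB97M-V/def2-TZVP//B3LYP-D3(BJ)/def2-SVP in the gas phase. The reaction comes out with a reaction energy of 44.8 kcal/mol in electronic energy between the minima at the two ends of the path at ωB97M-V/def2-TZVP//B3LYP-D3(BJ)/def2-SVP in the gas phase. As for the barrier, going from B3LYP-D3(BJ)/def2-SVP to ωB97M-V/def2-TZVP//B3LYP-D3(BJ)/def2-SVP, in electronic energy in the gas phase, raises the barrier, counted from the minimum at the reactant end of the path, by 6.8 kcal/mol.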